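`C[C:6]1=[C:2](F)[CH2:3][N:7]=[N:8][CH2:4]1>>C[C:6]([C:2](F)=[CH2:3])=[CH2:4].[N:7]#[N:8]`

`C[C:6]1=[C:2](c2ccccc2Cl)[CH2:3][N:7]=[N:8][CH2:4]1>>C[C:6]([C:2](c1ccccc1Cl)=[CH2:3])=[CH2:4].[N:7]#[N:8]`

Read from left to right, both reactions drawn here are of one class: each is a retro-Diels-Alder loss of dinitrogen from a 3,6-dihydropyridazine to a diene.

One group separates the two structures: the fluoro member carries a fluorine atom on C2, and the 2-chlorophenyl member carries a benzene ring on that same atom, with its chlorine on the ring carbon next to the point of attachment. Everything else is the same in both. Each molecule is a six-membered ring made of C2, C3, N7, N8, C4 and C6. C2 and C6 are joined by the ring's carbon-carbon double bond, C6 bears a methyl group, C3 and C4 are methylene carbons, and N7 and N8 are joined by a double bond. In both reactions C3-N7 and C4-N8 break. In the same step N8-N7 becomes the triple bond of dinitrogen, C3-C2 and C6-C4 each rise to a double bond, and C2-C6 drops to a single bond. C2 keeps all its neighbours, and it stands next to C3, which loses its bond to N7. C4, which loses its bond to N8, lies two bonds from C2 by way of C6. Besides dinitrogen, the product is an open-chain diene with the carbon chain C3, C2, C6, C4, where the methyl group stays on C6 and the changed group stays on C2.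

The numbers compared are electronic energies at B3LYP-D3(BJ)/def2-SVP; the geometries come from the gas phase for both media; either member's barrier starts from the reactant at its lowest located minimum; which barrier is the lower is said only for gaps over 1.0 kcal/mol. The fluoro member comes to a barrier of 10.7 kcal/mol in the gas phase, the 2-chlorophenyl member to one of 11.7 kcal/mol, a gap of 1.0 kcal/mol: too close to call. In a conductor-like polarizable continuum model of acetonitrile, the fluoro member has a barrier of 12.5 kcal/mol and the 2-chlorophenyl member one of 13.7 kcal/mol; the fluoro member's is the lower by 1.2 kcal/mol. Set against the gas phase, the conductor-like model of acetonitrile moves the fluoro member's barrier by +1.8 kcal/mol and the 2-chlorophenyl member's by +2.0 kcal/mol; the 2-chlorophenyl member's barrier less the fluoro member's makes a gap of +1.0 kcal/mol before the change and of +1.2 kcal/mol after, a move of 0.2 kcal/mol. Among 315 counted pairs that 253 reactions of the class form, the median size of a barrier's move is 1.9 kcal/mol, that of a gap's move 0.4 kcal/mol; 0.8 kcal/mol or less is the move of eight gaps in ten; taken over the 144 pairs whose gap is called in the gas phase: the same order in the conductor-like model of acetonitrile in 124, the other order in 1, too close to call in 19; the class's count takes in this pair too. Should a further pair of this class come up, carry the gap over from the gas phase to the conductor-like model of acetonitrile unchanged and allow 0.8 kcal/mol, which covers eight cases of ten; against a gap's 0.4 kcal/mol, a barrier's own median move is 1.9 kcal/mol: twice as much or more; these numbers leave aside how near the continuum model comes to the truth. With 0.2 kcal/mol, the move of this pair's gap lies within the allowance of 0.8 kcal/mol; in the gas phase the two are too close to call; in the conductor-like model of acetonitrile the fluoro member has the lower barrier.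

How often such an estimate holds was counted on some computed cases of the class; for further cases it may hold less often.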